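Bonds to be made and broken in `COC(=O)C[C@@:5]1(c2ccccc2)[CH2:2][C:8](=O)[O:4]1>>COC(=O)C[C:5](c1ccccc1)=[O:4].O=[C:8]=[CH2:2]`: C2-C5 breaks and O4-C8 breaks. As drawn, from left to right, this step is a [2+2] cycloreversion of a beta-lactone to a ketene and a carbonyl compound.

Left side, one molecule: `COC(=O)C[C@@:5]1(c2ccccc2)[CH2:2][C:8](=O)[O:4]1`, a beta-lactone whose four-membered ring holds three carbons and one oxygen. Reading the labels with care: O4 links the carbonyl carbon C8 to the quaternary carbon C5, and C2, a methylene carbon, bridges C5 and C8. C5 carries a phenyl group and a side chain, a methylene group bearing a methyl ester, and it is the stereocentre of the reactant. C8 carries the exocyclic carbonyl oxygen.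

Right side, two molecules. `COC(=O)C[C:5](=[O:4])c1ccccc1` is a beta-keto ester: C5 is its ketone carbon, with the phenyl group on it, and O4 is the ketone oxygen. This molecule has no stereocentre. `[CH2:2]=[C:8]=O` is ketene: C2 is its methylene end, and C8 is its central carbon.

The cut through C2-C5 and O4-C8 divides the ring into the pair C2 and C8 and the pair C5 and O4. Every bond on the product side joins atoms that are already bonded in the reactant, which leaves the new bonding in the two surviving ring bonds. C2-C8 rises to a double bond. C5-O4 rises to a double bond. As drawn, C2 and C5 are saturated carbons in the reactant and doubly bonded carbons in the products, and C8 ends up with two cumulated double bonds.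

Both reaction energies are taken between the separate, relaxed molecules of the two sides, the reactant side's energy being taken off the product side's; the class is one in which one molecule becomes two; geometries, harmonic frequencies and energies are all computed at B3LYP-D3(BJ)/def2-SVP in the gas phase; free energies are for ideal gases at 298.15 K, each species at 1 atm. A correction of -17.1 kcal/mol leads from this step's reaction energy of 27.1 kcal/mol in electronic energy to 10.0 kcal/mol in free energy. The entropy term alone comes to -13.7 kcal/mol: two molecules move and turn freely where one did, and what was vibration is now free motion; zero-point energy and thermal enthalpy make up the other -3.4 kcal/mol of the correction. Taking every class together, over 8,144 computed steps in which one molecule becomes two, none larger than 24 non-hydrogen atoms, around a median of -15.1 kcal/mol, four in five of the corrections lie from -17.1 kcal/mol to -13.3 kcal/mol; where no class is known, take 15.1 kcal/mol off the electronic reaction energy and keep a margin of 2.0 kcal/mol. That margin comes from the steps counted, most of which lose a small molecule, and does not hold for every class: many steps that split a molecule take off about 18 kcal/mol. In this class by itself 167 steps are counted: a median correction of -17.5 kcal/mol, with four in five from -18.4 kcal/mol to -16.9 kcal/mol; this step's own correction lies inside that range. To estimate the reaction energy in free energy of a further step of this class, take 17.5 kcal/mol off its electronic reaction energy and allow 0.9 kcal/mol, that range's farthest reach from its median; the two margins come from how far the corrections scatter; the error of the level itself is in neither. On this step, by the count of molecules alone, 27.1 kcal/mol less 15.1 kcal/mol gives 12.0 kcal/mol, 2.0 kcal/mol from the computed 10.0 kcal/mol: inside the count's margin of 2.0 kcal/mol. The class's rule, worked likewise: 27.1 kcal/mol less 17.5 kcal/mol gives 9.6 kcal/mol, 0.4 kcal/mol from the computed 10.0 kcal/mol, inside the class's margin of 0.9 kcal/mol; of the two the class's rule lands nearer.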